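`c1ccc(O[C@H:8]([CH2:3][CH:4]=[CH2:9])[CH:1]=[CH2:5])cc1>>c1ccc(O/[CH:8]=[CH:1]/[CH2:5][CH2:9][CH:4]=[CH2:3])cc1`

`COc1ccc([C@H:8]([CH2:3][CH:4]=[CH2:9])[CH:1]=[CH2:5])cc1>>COc1ccc(/[CH:8]=[CH:1]/[CH2:5][CH2:9][CH:4]=[CH2:3])cc1`

Each of the two reactions drawn here, read from left to right, is a Cope rearrangement.

Swap one group on C8 and the phenoxy member becomes the 4-methoxyphenyl member. In the phenoxy member, C8 carries an oxygen, and that oxygen carries an unsubstituted benzene ring. In the 4-methoxyphenyl member, C8 is bonded straight to a carbon of a benzene ring, and a methoxy group stands on the ring carbon opposite that one. The changed group sits directly on C8, a reacting atom that loses a bond. The rest of the two molecules is the same. Each starting material is a six-carbon chain, C5, C1, C8, C3, C4, C9, with a double bond at each end. C8 also bears one hydrogen. In both reactions C9-C5 forms, joining the two chain ends, and C3-C8 breaks. C1-C5 drops to a single bond, as does C9-C4. C8-C1 rises to a double bond, as does C4-C3. Each product is again an open six-carbon chain, now in the order C8, C1, C5, C9, C4, C3. It has a terminal double bond at C4-C3 and, at the other end, a double bond at C8-C1, drawn trans, with the changed group still on C8.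

The kind of energy and the level stay the same throughout: electronic energy, at B3LYP-D3(BJ)/def2-SVP; the geometries come from the gas phase for both media; a barrier means, for both members, the height above the reactant at its lowest located minimum; no lower barrier is named where the two lie within 1.0 kcal/mol. In the gas phase one finds a barrier of 31.8 kcal/mol for the phenoxy member and of 28.0 kcal/mol for the 4-methoxyphenyl member; between the two lies a gap of 3.8 kcal/mol, the 4-methoxyphenyl member being the lower. In a conductor-like polarizable continuum model of toluene, the phenoxy member has a barrier of 31.9 kcal/mol and the 4-methoxyphenyl member one of 28.1 kcal/mol, a gap of 3.8 kcal/mol with the 4-methoxyphenyl member as the lower. With the change of medium the phenoxy member's barrier moves by +0.1 kcal/mol and the 4-methoxyphenyl member's by +0.1 kcal/mol; the gap, the 4-methoxyphenyl member's barrier less the phenoxy member's, stays at -3.8 kcal/mol: unchanged to the tenth. With 279 pairs of 226 reactions of this class counted, the same change of medium moves a barrier by 0.1 kcal/mol in the median and a pair's gap by 0.1 kcal/mol, sizes without sign; eight of ten gaps move by 0.3 kcal/mol or less; where the gap is called in the gas phase, in 170 pairs, the order holds in the conductor-like model of toluene in 165, turns in none and is too close to call in 5; the class's count takes in this pair too. If a further pair of this class is in question, what the gap is in the gas phase serves as the estimate in the conductor-like model of toluene, and eight of ten stay within 0.3 kcal/mol of that; a barrier by itself moves by 0.1 kcal/mol in the median, no further than a gap (0.1 kcal/mol); these numbers leave aside how near the continuum model comes to the truth. The gap of this pair moves by 0.0 kcal/mol, which lies within the 0.3 kcal/mol that covers eight cases of ten; the order of the two holds, with the 4-methoxyphenyl member the lower in the gas phase as in the conductor-like model of toluene.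

How often such an estimate holds was counted on some computed cases of the class; for further cases it may hold less often.

Outside that comparison, on the same geometries, the more reliable ωB97M-V/def2-TZVP gives gas-phase barriers of 39.0 kcal/mol for the phenoxy member and 35.6 kcal/mol for the 4-methoxyphenyl member.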